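`CC(=O)OC[C@@H](C)[c:2]1[n:6][s:1][c:7](=O)[o:5]1`

What sits on the reacting atoms? The ring carbon C2 carries a tertiary carbon bearing a methyl group and a chain that ends in the ester group, and the ring carbon C7 carries the exocyclic oxygen. The drawing gives the rest: `CC(=O)OC[C@@H](C)[c:2]1[n:6][s:1][c:7](=O)[o:5]1>>CC(=O)OC[C@@H](C)[C:2]#[N+:6][S-:1].O=[C:7]=[O:5]`. As drawn, from left to right, this step is a loss of carbon dioxide from a 1,3,4-oxathiazol-2-one to a nitrile sulfide. Two ring bonds must break, C2-O5 and S1-C7. What has to be known is how high this step climbs and where it ends.

From the structures alone, the forecaster reasoned that little bond formation would compensate for those breaks in the transition state. It expected the ring's stabilisation to be lost before the dipole and the pi system of carbon dioxide were developed. Both points should weigh on the barrier. On the energy of the products, the forecaster judged carbon dioxide an exceptionally stable product, but it thought the nitrile sulfide a high-energy dipole. It expected the step to be uphill in electronic energy.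

Before any number, the convention: barriers are counted from the reactant at its lowest located minimum; unless something else is named they are given in electronic energy, in the gas phase, at ωB97M-V/def2-TZVP//B3LYP-D3(BJ)/def2-SVP. How high, then, is the saddle point? The calculation finds a barrier in electronic energy above the reactant at its lowest located minimum at ωB97M-V/def2-TZVP//B3LYP-D3(BJ)/def2-SVP in the gas phase that comes to 42.1 kcal/mol. The blind forecast of 34.0 kcal/mol for the barrier in electronic energy above the reactant at its lowest located minimum at ωB97M-V/def2-TZVP//B3LYP-D3(BJ)/def2-SVP in the gas phase came out 8.1 kcal/mol too low.

Is that the barrier, or only one kind of it? Zero-point vibrations come first, and with them stands a barrier in electronic energy with zero-point energy above the reactant at its lowest located minimum at ωB97M-V/def2-TZVP//B3LYP-D3(BJ)/def2-SVP in the gas phase that comes to 39.7 kcal/mol. Next comes a barrier in enthalpy above the reactant at its lowest located minimum at ωB97M-V/def2-TZVP//B3LYP-D3(BJ)/def2-SVP in the gas phase that comes to 40.5 kcal/mol. Free energy with harmonic vibrations brings a barrier in free energy (harmonic, 1 atm) above the reactant at its lowest located minimum at ωB97M-V/def2-TZVP//B3LYP-D3(BJ)/def2-SVP in the gas phase that comes to 37.9 kcal/mol. How far can the soft vibrations be trusted? The treatment of low modes after Grimme places each vibration's entropy between that of a harmonic oscillator and that of a free rotor, the softer vibrations closer to the rotor, while zero-point energy and enthalpy stay harmonic. Under that treatment the calculation has a barrier in free energy (low modes after Grimme, 1 atm) above the reactant at its lowest located minimum at ωB97M-V/def2-TZVP//B3LYP-D3(BJ)/def2-SVP in the gas phase that comes to 38.7 kcal/mol.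

What of the standard state? The harmonic treatment then gives a barrier in free energy (harmonic, 1 M) above the reactant at its lowest located minimum at ωB97M-V/def2-TZVP//B3LYP-D3(BJ)/def2-SVP in the gas phase that comes to 37.9 kcal/mol. The low-mode treatment gives a barrier in free energy (low modes after Grimme, 1 M) above the reactant at its lowest located minimum at ωB97M-V/def2-TZVP//B3LYP-D3(BJ)/def2-SVP in the gas phase that comes to 38.7 kcal/mol.

Does the count depend on its zero? A second starting point gives a barrier in electronic energy above the minimum at the reactant end of the path at ωB97M-V/def2-TZVP//B3LYP-D3(BJ)/def2-SVP in the gas phase that comes to 42.1 kcal/mol.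

Where does the step lead? The path shows a reaction energy of 18.4 kcal/mol in electronic energy between the minima at the two ends of the path at ωB97M-V/def2-TZVP//B3LYP-D3(BJ)/def2-SVP in the gas phase. The geometry level has a reaction energy of 9.8 kcal/mol in electronic energy between the minima at the two ends of the path at B3LYP-D3(BJ)/def2-SVP in the gas phase. The calculation also reports a reaction energy of 23.8 kcal/mol in electronic energy between the separate, relaxed molecules of the two sides at ωB97M-V/def2-TZVP//B3LYP-D3(BJ)/def2-SVP in the gas phase. The blind forecast of 8.0 kcal/mol for the reaction energy in electronic energy between the separate, relaxed molecules of the two sides at ωB97M-V/def2-TZVP//B3LYP-D3(BJ)/def2-SVP in the gas phase came out 15.8 kcal/mol too low.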